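Notes to self on the ring fragmentation of `N[N:1]1[CH2:3][CH2:6][CH2:8][NH:9]1`. Two bonds have to go: C3-C6 breaks and C8-N9 breaks. Nothing new forms between atoms that were unbonded at the start. With labels the starting ring reads `N[N:1]1[NH:9][CH2:8][CH2:6][CH2:3]1`: N1 carries the exocyclic amino group and is joined to N9 on one side and to C3 on the other, while C6 and C8 are the two methylene carbons that link C3 round to N9. Cut at C3-C6 and at C8-N9 and the C8-C6 unit leaves as `[CH2:8]=[CH2:6]`; in the drawings C8-C6 rises to a double bond, as does the bond from N1 to the exocyclic amino nitrogen. What stays is the three-atom piece C3, N1, N9 with the amino nitrogen still on N1, drawn with formal charges as `[CH2-][N+]([NH-])=[NH2+]`. The whole step is `N[N:1]1[NH:9][CH2:8][CH2:6][CH2:3]1>>[NH2+]=[N+:1]([NH-:9])[CH2-:3].[CH2:8]=[CH2:6]`.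

At the saddle point the reacting atoms N1, N9, C8, C6 and C3 form a ring of five atoms. Those and the exocyclic amino nitrogen are all the atoms whose bonds change in the drawings, and both cuts happen in the same step.

Questions to keep open while reading the numbers. How high is the climb to that saddle point? How much does the answer move when only the level of the energy evaluation is changed? Does the product side move along with it?

Convention for everything below: the level is B3LYP-D3(BJ)/def2-SVP in the gas phase and the energies are given in electronic energy, unless something else is named; a barrier is counted from the minimum at the reactant end of the path. The saddle point and the two minima next to it were optimised there, and every other level is a single point on those structures.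

Barriers come now, starting with the geometry's own level and then going through the others by name. The calculation gives a barrier in electronic energy above the minimum at the reactant end of the path at B3LYP-D3(BJ)/def2-SVP in the gas phase that comes to 50.8 kcal/mol. The second entry is a barrier in electronic energy above the minimum at the reactant end of the path at B3LYP/def2-SVP//B3LYP-D3(BJ)/def2-SVP in the gas phase that comes to 51.5 kcal/mol. Next in the list, the calculation gives a barrier in electronic energy above the minimum at the reactant end of the path at M06-2X/def2-TZVP//B3LYP-D3(BJ)/def2-SVP in the gas phase that comes to 57.1 kcal/mol. The fourth entry is a barrier in electronic energy above the minimum at the reactant end of the path at ωB97M-V/def2-TZVP//B3LYP-D3(BJ)/def2-SVP in the gas phase that comes to 58.6 kcal/mol.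

Reaction energies, same order of levels. For ring to fragments the calculation gives a 43.2 kcal/mol reaction energy in electronic energy between the minima at the two ends of the path at B3LYP-D3(BJ)/def2-SVP in the gas phase. Then comes a 41.6 kcal/mol reaction energy in electronic energy between the minima at the two ends of the path at B3LYP/def2-SVP//B3LYP-D3(BJ)/def2-SVP in the gas phase. The third entry is a 47.8 kcal/mol reaction energy in electronic energy between the minima at the two ends of the path at M06-2X/def2-TZVP//B3LYP-D3(BJ)/def2-SVP in the gas phase. The fourth is a 48.9 kcal/mol reaction energy in electronic energy between the minima at the two ends of the path at ωB97M-V/def2-TZVP//B3LYP-D3(BJ)/def2-SVP in the gas phase.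

Now the barrier shifts against the geometry's own level, which is what I want to remember when I meet a barrier for this step quoted at one level only. Set against B3LYP-D3(BJ)/def2-SVP, B3LYP/def2-SVP//B3LYP-D3(BJ)/def2-SVP moves the barrier, counted from the minimum at the reactant end of the path, by 0.7 kcal/mol, which counts as about the same, both in electronic energy in the gas phase. Set against B3LYP-D3(BJ)/def2-SVP, M06-2X/def2-TZVP//B3LYP-D3(BJ)/def2-SVP raises the barrier, counted from the minimum at the reactant end of the path, by 6.3 kcal/mol, both in electronic energy in the gas phase. Set against B3LYP-D3(BJ)/def2-SVP, ωB97M-V/def2-TZVP//B3LYP-D3(BJ)/def2-SVP raises the barrier, counted from the minimum at the reactant end of the path, by 7.8 kcal/mol, both in electronic energy in the gas phase.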